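Which bonds have to be made and broken in `Clc1ccc(C[C:2]#[CH:3])cc1.C[S:4][OH:9]>>C[S@:4](/[CH:3]=[CH:2]/Cc1ccc(Cl)cc1)=[O:9]`?

C2-H9 and C3-S4 are the two bonds to make, and O9-H9 is the one to break. As drawn, from left to right, this step is a syn addition of a sulfenic acid to an alkyne over five centres, giving the vinyl sulfoxide. On the left stand two molecules. The alkyne has C2 and C3 joined by a triple bond; C3 is its end carbon and carries one hydrogen, while C2 carries a chlorobenzyl group, a methylene linked to a benzene ring with chlorine para to that methylene. In the sulfenic acid, S4 bears a methyl group and O9, and O9 bears H9. On the right stands one molecule, the vinyl sulfoxide. C2-C3 is a double bond there. C3 carries S4 and its own hydrogen; C2 carries the former H9 and the chlorobenzyl group. Across that double bond, S4 and the methylene stand trans, with H9 on the same side as S4. S4 bears the methyl group, C3 and O9, with the sulfur-oxygen bond drawn double, and the sulfur is drawn as a defined stereocentre.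

Each reaction energy is taken between the separate, relaxed molecules of the two sides; the geometries come from B3LYP-D3(BJ)/def2-SVP and stay the same at both levels; the energies are electronic, in the gas phase. For this step the calculation gives a reaction energy of -20.5 kcal/mol at B3LYP/def2-SVP and of -26.8 kcal/mol at B3LYP-D3(BJ)/def2-SVP; the shift is -6.3 kcal/mol. Over 289 counted steps of this class, the same change of level shifts the reaction energy by -7.2 kcal/mol in the median, by -9.7 kcal/mol to -5.6 kcal/mol in eight of ten; this step, one of those counted, lies inside that span. Given a further step of the class, take 7.2 kcal/mol off its reaction energy at B3LYP/def2-SVP to estimate the one at B3LYP-D3(BJ)/def2-SVP, with a margin of 2.5 kcal/mol, that span's farthest reach from its median; that margin is on the change of level alone. Worked on this step, -20.5 kcal/mol less 7.2 kcal/mol makes -27.7 kcal/mol; the value computed at B3LYP-D3(BJ)/def2-SVP is -26.8 kcal/mol; 0.9 kcal/mol apart, inside the margin.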